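`CC1=[C:9]=[N:1][N:5](O)N1`

The bonds change inside a ring of five atoms at the saddle point, and the two ring neighbours that matter are N1 and N5. The starting material is `CC1=[C:9]=[N:1][N:5](O)N1`. As drawn, it is a five-membered ring holding three nitrogens and two carbons. N5 carries a hydroxyl group and is bonded to N1 on one side and to a nitrogen bearing hydrogen on the other. N1 is doubly bonded to C9, and C9 is doubly bonded again to the carbon that carries the methyl group.

The product is `C/C(=[NH+]/[N-:5]O)[C:9]#[N:1]`, an open chain. To get there, N5-N1 breaks, and that opens the ring. N1 stays attached to C9 alone, and what was drawn as a double bond between them is now drawn as the triple bond of a cyano group, while the double bond between C9 and the methyl-bearing carbon drops to a single bond. N5 keeps its hydroxyl group and takes a formal negative charge, while the neighbouring nitrogen, now doubly bonded to the methyl-bearing carbon, takes the positive one. No atom moves from one partner to another.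

That leaves the questions a bench chemist brings to such a result. How high is the hill for cutting this one nitrogen-nitrogen bond? How much does the answer move when the same structures are handed to another level? And what does each level say about the energy of the open chain against the ring?

One convention comes ahead of the energies: what follows is electronic energy at B3LYP-D3(BJ)/def2-SVP in the gas phase wherever nothing else is named, with each barrier counted from the minimum at the reactant end of the path. For the climb to the saddle point, keeping the structures of the saddle point and of the minima on both sides as B3LYP-D3(BJ)/def2-SVP gave them, the barrier in electronic energy above the minimum at the reactant end of the path in the gas phase is 5.8 kcal/mol at B3LYP-D3(BJ)/def2-SVP, 5.7 kcal/mol at B3LYP/def2-SVP and 5.8 kcal/mol at ωB97M-V/def2-TZVP.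

Take the two single-point levels in turn against the geometry's own. With the dispersion term left off, in electronic energy in the gas phase, the change from B3LYP-D3(BJ)/def2-SVP to B3LYP/def2-SVP//B3LYP-D3(BJ)/def2-SVP moves the barrier, counted from the minimum at the reactant end of the path, by 0.0 kcal/mol, which counts as about the same. Going on to the remaining level, in electronic energy in the gas phase, the change from B3LYP-D3(BJ)/def2-SVP to ωB97M-V/def2-TZVP//B3LYP-D3(BJ)/def2-SVP moves the barrier, counted from the minimum at the reactant end of the path, by 0.1 kcal/mol, which counts as about the same.

Now the other end of the path. At the geometry's own level the ring opening comes with a -45.1 kcal/mol reaction energy in electronic energy between the minima at the two ends of the path at B3LYP-D3(BJ)/def2-SVP in the gas phase. The single point next in line gives a -45.6 kcal/mol reaction energy in electronic energy between the minima at the two ends of the path at B3LYP/def2-SVP//B3LYP-D3(BJ)/def2-SVP in the gas phase. The remaining single point returns a -40.7 kcal/mol reaction energy in electronic energy between the minima at the two ends of the path at ωB97M-V/def2-TZVP//B3LYP-D3(BJ)/def2-SVP in the gas phase.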